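The question is which bonds change in the step `C1C[C:1](=[O+:7][O-:8])C1.C1CC1C[OH:4]>>C1C[C:1]([O:7][OH:8])([O:4]CC2CC2)C1`, and what margin a further step of its class calls for. As drawn, from left to right, this step is an addition of the O-H bond of a single water or alcohol molecule across a carbonyl oxide, computed in the gas phase. C1-O4 and O8-H4 have to be made, and O4-H4 has to be broken. The left side holds two molecules. The carbonyl oxide `[O-:8][O+:7]=[C:1]1CCC1` is built on a four-membered carbocycle. Its ring carbon C1 carries two ring methylene groups and a double bond to O7, and it bears no hydrogen. O7 has a formal positive charge and is bonded to the terminal O8, which has a formal negative charge. The alcohol `[OH:4]CC1CC1` has a three-membered carbocycle joined through one methylene group to its hydroxyl group. In that hydroxyl group, O4 bears H4. The right side holds one molecule, `[OH:8][O:7][C:1]1([O:4]CC2CC2)CCC1`, with no formal charges. H4 passes from O4 to O8, which gives a hydroperoxy group with the chain O7, O8, the former H4. C1-O7 drops to a single bond. The new C1-O4 bond places a cyclopropylmethoxy group on C1, which now bears two oxygens, O7 and O4.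

The two levels differ in how the energy is computed, not in the structures: the geometries are those of B3LYP-D3(BJ)/def2-SVP; a reaction energy is the difference between the separate, relaxed molecules of the two sides; the comparison is of electronic energies in the gas phase. The reaction energy of this step is -52.6 kcal/mol at M06-2X/def2-TZVP, -51.1 kcal/mol at ωB97M-V/def2-TZVP: a shift of +1.5 kcal/mol. For this class (124 counted steps), the median shift is +1.6 kcal/mol and eight of ten fall between +0.6 kcal/mol and +2.2 kcal/mol; this step is among those counted and lies inside that span. Given a further step of the class, the class's rule gives that step's reaction energy at ωB97M-V/def2-TZVP as the one at M06-2X/def2-TZVP plus 1.6 kcal/mol; 1.0 kcal/mol is the margin, as far as that span reaches from the median; the margin is on the shift between the two levels alone, not on how accurate either level is; the margin, 1.0 kcal/mol, is more than half of the median's 1.6 kcal/mol: the rule tells which way the reaction energy shifts rather than by how much. Worked on this step, -52.6 kcal/mol plus 1.6 kcal/mol makes -51.0 kcal/mol; the value computed at ωB97M-V/def2-TZVP is -51.1 kcal/mol; the two values lie 0.1 kcal/mol apart, inside the margin; without the median shift the two values lie 1.5 kcal/mol apart.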